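`Cl[C:4]#[N+:5][N-:1]c1ccccc1.COC(=O)OC[C:9]#[CH:8]>>COC(=O)OC[c:9]1[n:1](-c2ccccc2)[n:5][c:4](Cl)[cH:8]1`

`Cl[C:4]#[N+:5][N-:1]c1ccccc1.c1cc(C[C:9]#[CH:8])co1>>Cl[c:4]1[n:5][n:1](-c2ccccc2)[c:9](Cc2ccoc2)[cH:8]1`

The two reactions shown share their class: either one, taken from left to right as drawn, is a 1,3-dipolar cycloaddition of a nitrile imine to an alkyne.

Same in both: the left-hand side holds one and the same nitrile imine, a chain of C4, N5 and N1 with chlorine on C4 and a phenyl ring on N1. Its partner is a terminal alkyne, drawn with a triple bond C8-C9, a hydrogen on C8 and a methylene carbon on C9. The right-hand side of each reaction is one molecule, a pyrazole whose five ring atoms run N1, N5, C4, C8, C9. Two bonds exist on the right that the left does not have, in both members alike: C4-C8 forms and N1-C9 forms. Nothing breaks outright. C4-N5 and C8-C9 are drawn triple on the left and stand as ring bonds on the right.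

The one changed group hangs on the methylene carbon. In the methoxycarbonyloxy member it is the methoxycarbonyloxy group, joined to that carbon through an oxygen atom. In the 3-furyl member it is the 3-furyl group, a ring of five atoms with one oxygen, joined through a ring carbon. On the left the methylene carbon stands between this group and C9, and on the right it stands in the same place, now between the group and the ring atom C9. So the group sits further off on both sides, one carbon away from an atom whose bonds change.

Structures are not part of the comparison: reactants and products are the gas-phase ones in both media; either member's reaction energy is a difference between the separate, relaxed molecules of the two sides: right-hand side less left-hand side; which member has the lower, that is the more negative, reaction energy is said only for differences above 1.0 kcal/mol; the four reaction energies are electronic energies, computed at B3LYP-D3(BJ)/def2-SVP.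

In the gas phase the methoxycarbonyloxy member shows a reaction energy of -117.0 kcal/mol, the 3-furyl member one of -113.7 kcal/mol: a difference of 3.3 kcal/mol, and the methoxycarbonyloxy member lies lower.

In a conductor-like polarizable continuum model of acetonitrile, -114.8 kcal/mol is computed as the reaction energy of the methoxycarbonyloxy member, -113.8 kcal/mol as that of the 3-furyl member: a difference of 1.0 kcal/mol, too close to call.

The 3-furyl member's reaction energy less the methoxycarbonyloxy member's equals the energy of an exchange on paper, in which the 3-furyl member's reaction runs forwards and the methoxycarbonyloxy member's backwards.

On going from the gas phase to the conductor-like model of acetonitrile the reaction energy of the methoxycarbonyloxy member shifts by +2.2 kcal/mol, the one of the 3-furyl member by -0.1 kcal/mol: the difference goes from +3.3 kcal/mol to +1.0 kcal/mol, a change of 2.3 kcal/mol.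

For this class the count runs over 114 pairs, which draw on 136 reactions: by size, reaction energies shift by 1.3 kcal/mol in the median and differences change by 0.6 kcal/mol; eight in ten differences change by no more than 1.2 kcal/mol; a lower member can be named in the gas phase in 87 pairs: in the conductor-like model of acetonitrile the same member is lower in 80, the other in none, and the call is too close in 7; this pair was itself counted.

If the pair is a new one of this class, carry the difference in the gas phase over unchanged; eight times out of ten the difference in the conductor-like model of acetonitrile lies within 1.2 kcal/mol of that; the lower member stays the lower in 80 of 87 pairs that can be ranked; for a single reaction energy the median shift is 1.3 kcal/mol, two times the difference's 0.6 kcal/mol or more; agreement between the two settings is counted; the accuracy of the continuum model is a separate matter.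

Carried over unchanged, this pair's difference would be off by 2.3 kcal/mol, outside the 1.2 kcal/mol allowed; the methoxycarbonyloxy member lies lower in the gas phase, while in the conductor-like model of acetonitrile no lower member can be named.

How often such an estimate holds was counted on some computed cases of the class; for further cases it may hold less often.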